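`C1CC([C:8]2=[CH:9][CH2:6]O[CH2:4]2)C1`

A cyclobutyl group sits on C8, and a ring oxygen sits between C4 and C6, in the reaction as drawn: `C1CC([C:8]2=[CH:9][CH2:6]O[CH2:4]2)C1>>C1CC([c:8]2[cH:9][cH:6]o[cH:4]2)C1.[H][H]`. The step drawn here, read from left to right, is a loss of dihydrogen from a five-membered ring (a 1,4-elimination across the ring).

The reactant, `[CH:9]1=[C:8](C2CCC2)[CH2:4]O[CH2:6]1`, is a dihydrofuran: a five-membered ring of four carbons and one oxygen, with one carbon-carbon double bond. The cyclobutyl group is a four-membered ring of carbons, joined to C8 through one of those carbons, and all of its bonds stay as drawn. Going round the large ring from that group, C8 is double-bonded to C9, which carries one hydrogen. C9 is single-bonded to C6, a methylene carbon, and H6 is one of its two hydrogens. C6 is bonded to the ring oxygen, and the oxygen is bonded to C4, another methylene carbon, whose two hydrogens include H4. A single bond from C4 to C8 closes the ring. Both carbons that give up a hydrogen are therefore attached directly to the oxygen, and each is also attached to one end of the double bond: C4 to C8, C6 to C9.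

Two bonds to hydrogen break: H4-C4 and C6-H6. The two hydrogens start on different carbons, and H4-H6 forms between them, giving the free molecule `[H][H]`. Inside the ring, C4-C8 rises to a double bond, C9-C6 rises to a double bond, and C8-C9 drops to a single bond. The ring oxygen keeps its bonds to C4 and C6. What is new in the furan `[cH:6]1[cH:9][c:8](C2CCC2)[cH:4]o1` is its pair of ring double bonds, with C4 and C6 now bearing one hydrogen each.

Geometries from B3LYP-D3(BJ)/def2-SVP; on them electronic energies in the gas phase, barriers from the reactant at its lowest located minimum. The barrier of this step: 51.5 kcal/mol at B3LYP-D3(BJ)/def2-SVP; 53.3 kcal/mol at B3LYP-D3(BJ)/def2-TZVP; the move, +1.8 kcal/mol. In its class, 159 steps computed alike, the same change comes to +0.9 kcal/mol in the median and to between +0.2 kcal/mol and +1.7 kcal/mol in eight of ten: this step lies over the upper end of that span. In eight of ten or more of these steps the class's median, added to the barrier at B3LYP-D3(BJ)/def2-SVP, gave the barrier at B3LYP-D3(BJ)/def2-TZVP to within 0.8 kcal/mol: on a next step of the class computed alike allow for that much. This step's own sum, 52.4 kcal/mol, misses its barrier at B3LYP-D3(BJ)/def2-TZVP by 0.9 kcal/mol: more than the allowance; without the median added the miss is 1.8 kcal/mol; this step is one of the 159 steps counted.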